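In `C[C:9](=[CH2:7])[CH-:1][N+:3]#[C:6]C(F)(F)F>>C[C:9]1=[CH:1][N:3]=[C:6](C(F)(F)F)[CH2:7]1` the bond to be made is C6-C7, and no bond is drawn as breaking. C6 carries the trifluoromethyl group, and C7 is the methylene end of the open chain. C9-C7 drops to a single bond, N3-C6 drops to a double bond and C1-C9 rises to a double bond. The open chain bears a formal negative charge on C1 and a formal positive charge on N3; the product bears neither, and its ring has five members: C9, C1, N3, C6 and C7. The step drawn here, read from left to right, is a 1,5-electrocyclisation of a C-vinyl nitrile ylide.

The saddle point and the minima on both sides were optimised at B3LYP-D3(BJ)/def2-SVP, and every other level is a single point on those geometries. How high is the barrier to this ring closure, and how far does that number differ from level to level? What does the dispersion term do to it?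

For what follows, the level here is B3LYP-D3(BJ)/def2-SVP in the gas phase and the kind of energy electronic energy, save where another is named; a barrier is measured from the reactant at its lowest located minimum. Start with the dispersion term taken by itself: at B3LYP-D3(BJ)/def2-SVP, in electronic energy, the D3(BJ) dispersion term moves the barrier, counted from the reactant at its lowest located minimum, by 0.9 kcal/mol, which counts as about the same. A change of basis set comes next: going from B3LYP-D3(BJ)/def2-SVP to B3LYP-D3(BJ)/6-31G(d)//B3LYP-D3(BJ)/def2-SVP, in electronic energy in the gas phase, lowers the barrier, counted from the reactant at its lowest located minimum, by 1.2 kcal/mol. Both changes at once make a further single point: going from B3LYP-D3(BJ)/def2-SVP to B3LYP/6-31G(d)//B3LYP-D3(BJ)/def2-SVP, in electronic energy in the gas phase, moves the barrier, counted from the reactant at its lowest located minimum, by 0.2 kcal/mol, which counts as about the same. A different density functional on that basis set ends the series: going from B3LYP-D3(BJ)/def2-SVP to M06-2X/6-31G(d)//B3LYP-D3(BJ)/def2-SVP, in electronic energy in the gas phase, moves the barrier, counted from the reactant at its lowest located minimum, by 0.2 kcal/mol, which counts as about the same.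

Now the barriers themselves, in the same order. The climb from the open chain to the saddle point comes out as a 15.0 kcal/mol barrier at B3LYP-D3(BJ)/def2-SVP in the gas phase, in electronic energy, above the reactant at its lowest located minimum. Beside it stands a 15.9 kcal/mol barrier at B3LYP/def2-SVP//B3LYP-D3(BJ)/def2-SVP in the gas phase, in electronic energy, above the reactant at its lowest located minimum. The change of basis set brings a 13.8 kcal/mol barrier at B3LYP-D3(BJ)/6-31G(d)//B3LYP-D3(BJ)/def2-SVP in the gas phase, in electronic energy, above the reactant at its lowest located minimum. Then comes a 14.8 kcal/mol barrier at B3LYP/6-31G(d)//B3LYP-D3(BJ)/def2-SVP in the gas phase, in electronic energy, above the reactant at its lowest located minimum. The series ends with a 15.2 kcal/mol barrier at M06-2X/6-31G(d)//B3LYP-D3(BJ)/def2-SVP in the gas phase, in electronic energy, above the reactant at its lowest located minimum.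

What energy separates the open chain from the ring? The calculation places a -42.7 kcal/mol reaction energy at B3LYP-D3(BJ)/def2-SVP in the gas phase, in electronic energy, between the reactant and the product, each at its lowest located minimum on this step. Beside it stands a -42.1 kcal/mol reaction energy at B3LYP/def2-SVP//B3LYP-D3(BJ)/def2-SVP in the gas phase, in electronic energy, between the reactant and the product, each at its lowest located minimum. The next two single points give a -44.3 kcal/mol reaction energy at B3LYP-D3(BJ)/6-31G(d)//B3LYP-D3(BJ)/def2-SVP in the gas phase, in electronic energy, between the reactant and the product, each at its lowest located minimum and a -43.8 kcal/mol reaction energy at B3LYP/6-31G(d)//B3LYP-D3(BJ)/def2-SVP in the gas phase, in electronic energy, between the reactant and the product, each at its lowest located minimum. The series ends with a -50.0 kcal/mol reaction energy at M06-2X/6-31G(d)//B3LYP-D3(BJ)/def2-SVP in the gas phase, in electronic energy, between the reactant and the product, each at its lowest located minimum.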